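The question is what the step `CC[N+:2](=[CH2:8])[O-:1].CS(=O)(=O)/[N:3]=[CH:5]/C>>CC[N:2]1[CH2:8][C@@H:5](C)[N:3](S(C)(=O)=O)[O:1]1` does to its atoms, and what barrier the calculation gives for it. On the left, N2 carries an ethyl group, a formal positive charge, the negatively charged O1 and a double bond to the methylene carbon C8. In the partner, N3 carries a methylsulfonyl group and a double bond to C5, and C5 carries a methyl group and one hydrogen. The step drawn here, read from left to right, is a 1,3-dipolar cycloaddition of a nitrone to an imine. This way round is one of two ways in which these two partners could add; calculation alone does not settle which way such partners take in an experiment. Two bonds form. C8-C5 joins the methylene end of the nitrone to the imine carbon, and O1-N3 joins the nitrone oxygen to the imine nitrogen. C8-N2 drops to a single bond, and C5-N3 drops to a single bond. In the product the formal charges on N2 and O1 are gone, and O1 stands between N2 and N3. C8 stands between N2 and C5 as a methylene group, and C5 is a stereocentre bearing the methyl group, its hydrogen, C8 and N3. At the saddle point the reacting atoms form a ring of five atoms, and the shape is endo: the methylsulfonyl group on N3 points to the side of N2. The level is B3LYP-D3(BJ)/def2-SVP throughout, and the kind of energy is electronic; every structure stays as optimised in the gas phase; a solvent model changes the energy alone; every barrier is taken from the separated molecules. This step has a barrier of 7.6 kcal/mol in a conductor-like polarizable continuum model of acetonitrile and one of 6.5 kcal/mol in the SMD (solvation model based on density) continuum model of acetonitrile, a shift of -1.1 kcal/mol with the change of model. Taking the 65 counted steps of the class together, the shift of the barrier has -1.1 kcal/mol as its median and -1.7 kcal/mol to -0.6 kcal/mol as the span of eight in ten; this step, itself not counted, lies within that span; this step carries the note above, and most steps with such a note were left out of such counts. As for a further step of this class, take 1.1 kcal/mol off the value in the conductor-like model of acetonitrile, and the result estimates that step's barrier in the SMD model of acetonitrile; the margin on that is 0.6 kcal/mol (so far does the span reach from its median); the margin takes up the spread of the shift: how near a continuum model comes to a real solvent is another matter; with 0.6 kcal/mol of margin on 1.1 kcal/mol, eight cases of ten share the sign of the shift, while its size runs from -1.7 kcal/mol to -0.6 kcal/mol. Put to this step, the rule gives 7.6 kcal/mol less 1.1 kcal/mol, or 6.5 kcal/mol: to the tenth the barrier computed in the SMD model of acetonitrile; with nothing taken off the gap would be 1.1 kcal/mol.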